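Start with the partners as drawn. In `O=[C:8]=[C:3](Cl)Cl`, C8 carries the oxygen and is double-bonded to C3, and C3 carries two chlorines. In `CC(C)(C(=O)C(F)(F)F)[C:5]#[CH:7]`, the triple bond runs between C5 and C7. C7 is the terminal carbon and keeps its hydrogen. C5 carries a quaternary carbon with two methyl groups and a ketone carbonyl, and the far side of that carbonyl is a trifluoromethyl group.

Each partner brings two reacting carbons, so there are two ways to pair them up. Note the fork by which alkyne carbon meets the carbonyl carbon. Each path makes two new bonds, and each product as drawn holds a four-membered ring.

The path drawn as `O=[C:8]=[C:3](Cl)Cl.CC(C)(C(=O)C(F)(F)F)[C:5]#[CH:7]>>CC(C)(C(=O)C(F)(F)F)[C:5]1=[CH:7][C:8](=O)[C:3]1(Cl)Cl` takes the unsubstituted carbon to the carbonyl carbon: C8-C7 forms and C3-C5 forms. Its product is `CC(C)(C(=O)C(F)(F)F)C1=CC(=O)C1(Cl)Cl`, where the ring carbon with the side chain is bonded to the dichlorinated carbon and the ring carbon with the hydrogen is bonded to the ring ketone.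

The path drawn as `O=[C:8]=[C:3](Cl)Cl.CC(C)(C(=O)C(F)(F)F)[C:5]#[CH:7]>>CC(C)(C(=O)C(F)(F)F)[C:5]1=[CH:7][C:3](Cl)(Cl)[C:8]1=O` takes the substituted carbon to the carbonyl carbon: C8-C5 forms and C3-C7 forms. Its product is `CC(C)(C(=O)C(F)(F)F)C1=CC(Cl)(Cl)C1=O`, with those neighbours swapped: the side chain's ring carbon is now bonded to the ring ketone.

On both paths C3-C8 drops to a single bond, and the triple bond between C5 and C7 ends up as the ring double bond.

So the atoms are the same and only the pairing differs. Open questions for these notes: how high is each barrier, and does putting the carbonyl carbon on C5 instead of C7 change it? How do the two products compare? At each transition state, which new bond has come further, and where does the charge sit?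

Energies now. Unless something else is named, an energy here is an electronic energy at ωB97M-V/def2-TZVP on geometries from B3LYP-D3(BJ)/def2-SVP in the gas phase and a barrier is counted from the separated molecules. Both paths share one starting point, and the comparison runs from there: going from the unsubstituted carbon to carbonyl carbon path to the substituted carbon to carbonyl carbon path raises the barrier in electronic energy above the separated molecules at ωB97M-V/def2-TZVP//B3LYP-D3(BJ)/def2-SVP in the gas phase by 2.5 kcal/mol, from 15.0 kcal/mol to 17.5 kcal/mol. On that comparison, the unsubstituted carbon to carbonyl carbon path is favoured over the substituted carbon to carbonyl carbon path, of the paths computed.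

How do the two products compare? The reaction energy in electronic energy between the separate, relaxed molecules of the two sides at ωB97M-V/def2-TZVP//B3LYP-D3(BJ)/def2-SVP in the gas phase on the unsubstituted carbon to carbonyl carbon path, -56.5 kcal/mol, and that on the substituted carbon to carbonyl carbon path, -55.5 kcal/mol, are about the same.

Now the transition states, and the convention for them: by bond order is meant the Wiberg bond order in the IAO basis, by charge the IAO charge, at B3LYP-D3(BJ)/def2-SVP. How far along the path do they stand? The transition state is early in both paths.

Which of the two new bonds has come further on each path? Taking the path to the unsubstituted carbon: at the transition state of the unsubstituted carbon to carbonyl carbon path, C8-C7 is further along than C3-C5. The other path gets its own answer: C8-C5 is further along than C3-C7 at the transition state of the substituted carbon to carbonyl carbon path.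

How evenly are the two bonds forming? The optimised structures come with a synchronicity of 0.34 at the transition state of the unsubstituted carbon to carbonyl carbon path. Beside it stands a synchronicity of 0.39 at the transition state of the substituted carbon to carbonyl carbon path. Taking the mean progress of the new bonds and the carbonyl carbon's charge, the two paths are about the same in the mean share of their change in bond order that the two forming bonds have made and the charge on C8, all at the transition state.

What differs is the charge on the other atoms. Start with the dichlorinated carbon: the charge on C3 at the transition state of the substituted carbon to carbonyl carbon path, -0.18 e, is more positive than that at the transition state of the unsubstituted carbon to carbonyl carbon path, -0.22 e. Next, the two alkyne carbons, one path at a time. The calculation has a charge of -0.16 e on C7 at the transition state of the unsubstituted carbon to carbonyl carbon path, with a charge of 0.10 e on C5. The other path has a charge of -0.09 e on C7 at the transition state of the substituted carbon to carbonyl carbon path, with a charge of 0.03 e on C5.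

Finally, for the method behind the geometries, the barrier in electronic energy above the separated molecules at B3LYP-D3(BJ)/def2-SVP in the gas phase on the substituted carbon to carbonyl carbon path, 10.0 kcal/mol, is higher than that on the unsubstituted carbon to carbonyl carbon path, 8.2 kcal/mol.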